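The groups at the reacting atoms can be read directly from the drawing: `C[S@:2]([CH2:1][CH:3]=[CH2:8])=[N:7]S(=O)(=O)c1ccccc1Cl>>C[S:2][N:7](S(=O)(=O)c1ccccc1Cl)[CH2:8][CH:3]=[CH2:1]`. On the left, S2 bears a methyl group, the allyl chain through C1, and a double bond to N7. N7 bears a sulfonyl group, and the aryl ring on that sulfonyl group carries a chlorine. C1 is a methylene joined to C3, and C3 is double bonded to the terminal methylene C8. On the right, N7 bears S2, C8 and the sulfonyl group, while S2 is divalent and keeps its methyl group. The C8-N7 bond forms and the C1-S2 bond breaks. C8-C3 and S2-N7 drop to single bonds and C3-C1 rises to a double bond.

As drawn, from left to right, this step is a [2,3] rearrangement of an allyl sulfilimine to an N-allyl sulfenamide.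

The forecaster pictured the sulfur-nitrogen unit as ylide-like, with a formal positive charge on S2 and a sulfonyl-stabilized negative charge on N7. It reasoned that the sulfonyl group on N7 would make that nitrogen a weaker nucleophile. The barrier should therefore sit somewhat above that of the most facile ylide rearrangements. The forecaster judged that the sulfenamide with its neutral divalent sulfur would be decidedly more stable than the charge-separated sulfilimine. An early transition state should therefore appear, with C1-S2 only partly stretched and C8-N7 still long. The forecaster thought that the weak and polarized C1-S2 bond would loosen slightly ahead of C8-N7 formation. The forecaster pictured the electrons of the C1-S2 bond, the alkene and the nitrogen lone pair reorganizing at once. One concerted stage would then carry the whole change.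

The path can now be followed from the reactant end. Energies are given in electronic energy at B3LYP-D3(BJ)/def2-SVP in the gas phase and a barrier is counted from the minimum at the reactant end of the path, unless something else is named. Bond orders are Wiberg bond orders in the IAO basis and charges are IAO charges.

How high is the transition state? The calculation returns an 18.9 kcal/mol barrier above the minimum at the reactant end of the path, in electronic energy at ωB97M-V/def2-TZVP//B3LYP-D3(BJ)/def2-SVP in the gas phase. Along the path itself, the climb comes out as a 9.1 kcal/mol barrier above the minimum at the reactant end of the path, in electronic energy at B3LYP-D3(BJ)/def2-SVP in the gas phase. The blind forecast of 20.0 kcal/mol for the barrier in electronic energy above the minimum at the reactant end of the path at B3LYP-D3(BJ)/def2-SVP in the gas phase proved 10.9 kcal/mol too high.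

Where does the transition state lie? The transition state comes at 42% of the stretch of the path in which the bonds change. At the transition state, C1-S2 is further along than C8-N7. As for its position, the blind forecast that the transition state would be early holds: early or late is judged here by the bond orders: on average the two forming and breaking bonds have come 38% of their way at the transition state (early under 40%, late over 60%), which makes it early; the place on the way, in per cent of the stretch, is a second measure.

Do the bonds change together or one after the other? The blind forecast that the path would run in one stage holds: along the path the bonds change in one stage. On the sequence, the forecast that C1-S2 would change before C8-N7 along the path holds: along the path C1-S2 changes before C8-N7. In the calculation, C1-S2 is half changed at 41% of the stretch of the path in which the bonds change, and C8-N7 is half changed at 63% of that stretch.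

Turning to N7, C8, C1 and S2, the point at 49% of the stretch of the path in which the bonds change has an electronic energy at B3LYP-D3(BJ)/def2-SVP in the gas phase of 8.8 kcal/mol above the minimum at the reactant end of the path, with 2.27 Å for C8-N7 (bond order 0.32), 2.49 Å for C1-S2 (0.33). Then C8 and N7 claim attention again: the point at 97% of that stretch has an energy of -11.9 kcal/mol, with 1.57 Å for C8-N7 (bond order 0.89), 2.88 Å for C1-S2 (0.04). The path goes on beyond the point at 97% of that stretch: the energy there is still 17.7 kcal/mol above the minimum at the product end of the path. The whole step has a -29.6 kcal/mol reaction energy between the minima at the two ends of the path, in electronic energy at B3LYP-D3(BJ)/def2-SVP in the gas phase. Oxidised sulfur needs a larger basis than def2-SVP. This step's reaction energy is better taken from ωB97M-V/def2-TZVP, which on the same geometries gives -22.0 kcal/mol.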